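Read as drawn, the step `N#[C:7][NH:5]/[C:3](N)=[N:8]/N>>[H]/[N:5]=[C:3](\N)[N:8](N)[C:7]#N` has a cyano group on N5, an amino group on C3 and a second amino group on N8. A class here gathers steps in which the same bonds change; in this step a carbon-nitrogen bond forms, a carbon-nitrogen bond breaks, a carbon-nitrogen single bond becomes a double bond and a carbon-nitrogen double bond becomes a single bond; its fellow members are steps that start from one molecule, from two public data sets, recomputed here. For the class it counts which bonds change and which of them share an atom, nothing else in the molecule; no member has more than 9 non-hydrogen atoms.

The reactant holds no ring. C3 is a carbon with three nitrogen neighbours: N5 by a single bond, N8 by a double bond, and the nitrogen of its amino group by a single bond. N5 bears one hydrogen and stands between C3 and C7, the carbon of the cyano group. N8 has two neighbours, C3 and the nitrogen of its amino group, and bears no hydrogen. The cyano group passes from one nitrogen of this unit to the other: N5-C7 breaks and N8-C7 forms. N5-C3 rises to a double bond, and C3-N8 drops to a single bond. At the saddle point the reacting atoms N5, C3, N8 and C7 form a ring of four atoms. The product is an isomer of the reactant in which N8 bears the cyano group as a new substituent, and N5 has one hydrogen and C3 as its neighbours.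

Both barriers are electronic energies in the gas phase, counted from the minimum at the reactant end of the path, on geometries from B3LYP-D3(BJ)/def2-SVP. 41.1 kcal/mol at M06-2X/def2-TZVP, 39.8 kcal/mol at ωB97M-V/def2-TZVP: this step's barrier moves by -1.3 kcal/mol between the two. For that change the class's median is -1.7 kcal/mol over 83 steps computed alike; eight of ten lie between -2.7 kcal/mol and -1.2 kcal/mol; this step lies inside that span. What carries over to a next step computed alike is the barrier at M06-2X/def2-TZVP plus the class's median, with an allowance of 1.0 kcal/mol, as an estimate of the barrier at ωB97M-V/def2-TZVP: eight of ten or more of the counted steps lay inside. If nothing is added, this step's barrier at M06-2X/def2-TZVP is 1.3 kcal/mol off the one at ωB97M-V/def2-TZVP; the sum with the median, 39.4 kcal/mol, is 0.4 kcal/mol off, within the allowance. The 83 steps counted include this step.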